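`[H]/N=[C:2](\C)[C:6](C)(C)/[N:3]=[CH:9]\C`

The nitrogen at the open end of this molecule carries a hydrogen and is double-bonded to C2, which also bears a methyl group. C2 is tied to C6, a carbon with two methyl groups of its own. C6 is bonded to N3, and N3 is double-bonded to C9, which has one hydrogen and one methyl group. The step as drawn is `[H]/N=[C:2](\C)[C:6](C)(C)/[N:3]=[CH:9]\C>>[H]/N=[C:2](C)/[N+:3](=[CH:9]/C)[C-:6](C)C`.

Reading across the arrow, C6-C2 breaks and C2-N3 forms as a new bond. C2 leaves C6 with its methyl group and its nitrogen, and lands on the neighbouring nitrogen, N3. The product has a formal plus charge on N3 and a formal minus charge on C6, and C6 keeps its two methyl groups. At the saddle point, three of the four labelled atoms form a ring, and outside it lies N3-C9, a bond that is drawn double on both sides and changes only in its computed order.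

The saddle point and the minima on both sides were optimised at B3LYP-D3(BJ)/def2-SVP, and every other level here is a single point on those geometries. How high does the saddle point stand above the reactant? How much does that height differ from level to level? And what reaction energy goes with it?

For what comes next, the level is B3LYP-D3(BJ)/def2-SVP in the gas phase and the energies are given in electronic energy, unless something else is named; a barrier is counted from the minimum at the reactant end of the path. The calculation gives a barrier in electronic energy above the minimum at the reactant end of the path at B3LYP-D3(BJ)/def2-SVP in the gas phase that comes to 58.9 kcal/mol. The first single point shows a barrier in electronic energy above the minimum at the reactant end of the path at B3LYP/def2-SVP//B3LYP-D3(BJ)/def2-SVP in the gas phase that comes to 58.1 kcal/mol. The second brings a barrier in electronic energy above the minimum at the reactant end of the path at M06-2X/def2-TZVP//B3LYP-D3(BJ)/def2-SVP in the gas phase that comes to 61.8 kcal/mol. The third brings a barrier in electronic energy above the minimum at the reactant end of the path at ωB97M-V/def2-TZVP//B3LYP-D3(BJ)/def2-SVP in the gas phase that comes to 64.7 kcal/mol.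

Now the far end of the path, where the charged product sits. The optimised path ends with a 33.7 kcal/mol reaction energy in electronic energy between the minima at the two ends of the path at B3LYP-D3(BJ)/def2-SVP in the gas phase. The first single point shows a 33.4 kcal/mol reaction energy in electronic energy between the minima at the two ends of the path at B3LYP/def2-SVP//B3LYP-D3(BJ)/def2-SVP in the gas phase. The second brings a 38.3 kcal/mol reaction energy in electronic energy between the minima at the two ends of the path at M06-2X/def2-TZVP//B3LYP-D3(BJ)/def2-SVP in the gas phase. The third brings a 41.1 kcal/mol reaction energy in electronic energy between the minima at the two ends of the path at ωB97M-V/def2-TZVP//B3LYP-D3(BJ)/def2-SVP in the gas phase.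

Back to the saddle point, and to the shifts, taken in the same order. For the first single point, going from B3LYP-D3(BJ)/def2-SVP to B3LYP/def2-SVP//B3LYP-D3(BJ)/def2-SVP, in electronic energy in the gas phase, moves the barrier, counted from the minimum at the reactant end of the path, by 0.8 kcal/mol, which counts as about the same. For the second, going from B3LYP-D3(BJ)/def2-SVP to M06-2X/def2-TZVP//B3LYP-D3(BJ)/def2-SVP, in electronic energy in the gas phase, raises the barrier, counted from the minimum at the reactant end of the path, by 2.9 kcal/mol. For the third, going from B3LYP-D3(BJ)/def2-SVP to ωB97M-V/def2-TZVP//B3LYP-D3(BJ)/def2-SVP, in electronic energy in the gas phase, raises the barrier, counted from the minimum at the reactant end of the path, by 5.9 kcal/mol.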